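`[CH:6]#[N+:7][NH-:5].O=[N+]([O-])/[CH:4]=[CH:9]/C1CC1`

Start with the bonds, as you always do. Two bonds have to be made: C6-C4 forms, and N5-C9 forms. Nothing is broken outright.

Who brings which atoms? The three-atom partner `[CH:6]#[N+:7][NH-:5]` carries C6 at one end, N7 in the middle and N5 at the other end. The alkene `O=[N+]([O-])/[CH:4]=[CH:9]/C1CC1` carries C4, which bears the nitro group, and C9, which bears the cyclopropyl group. Join the ends of the one to the two alkene carbons and you obtain `O=[N+]([O-])[C@@H:4]1[CH:6]=[N:7][NH:5][C@H:9]1C1CC1`. In the drawn product, C4-C9 drops to a single bond and C6-N7 drops to a double bond. At the saddle point the reacting atoms form a ring of five atoms: C6, N7, N5, C9 and C4.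

Where do the structures come from? The saddle point and the minima on both sides were optimised at B3LYP-D3(BJ)/def2-SVP in the gas phase. The other two levels are single points on those structures.

Now you need a convention before any energy appears. Throughout, barriers are counted from the separated molecules; unless something else is named they are given in electronic energy, in the gas phase, at B3LYP-D3(BJ)/def2-SVP.

Here are the open questions. How high is the barrier of this step? And how does that number differ when the level is exchanged while the structures stay as they are?

Take the shifts before the barriers. The level that keeps the name of the same functional comes next: set against B3LYP-D3(BJ)/def2-SVP, B3LYP/6-31G(d)//B3LYP-D3(BJ)/def2-SVP raises the barrier, counted from the separated molecules, by 6.3 kcal/mol, both in electronic energy in the gas phase (this shift includes the effect of dropping the dispersion correction). Then the level with the other functional and the same basis set as the optimisation: set against B3LYP-D3(BJ)/def2-SVP, ωB97X-D/def2-SVP//B3LYP-D3(BJ)/def2-SVP raises the barrier, counted from the separated molecules, by 2.2 kcal/mol, both in electronic energy in the gas phase.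

What are the barriers themselves? For the level of the optimisation the calculation finds a barrier in electronic energy above the separated molecules at B3LYP-D3(BJ)/def2-SVP in the gas phase that comes to 2.1 kcal/mol. The second level in our order yields a barrier in electronic energy above the separated molecules at B3LYP/6-31G(d)//B3LYP-D3(BJ)/def2-SVP in the gas phase that comes to 8.4 kcal/mol. The third level yields a barrier in electronic energy above the separated molecules at ωB97X-D/def2-SVP//B3LYP-D3(BJ)/def2-SVP in the gas phase that comes to 4.3 kcal/mol.

And where does the step end in energy? Keep the same order of levels. At the start of the list stands a reaction energy of -60.7 kcal/mol in electronic energy between the separate, relaxed molecules of the two sides at B3LYP-D3(BJ)/def2-SVP in the gas phase. Next comes a reaction energy of -54.6 kcal/mol in electronic energy between the separate, relaxed molecules of the two sides at B3LYP/6-31G(d)//B3LYP-D3(BJ)/def2-SVP in the gas phase. The list closes with a reaction energy of -69.9 kcal/mol in electronic energy between the separate, relaxed molecules of the two sides at ωB97X-D/def2-SVP//B3LYP-D3(BJ)/def2-SVP in the gas phase. Outside that comparison, ωB97M-V/def2-TZVP, which benchmarks usually find more accurate, gives this step a reaction energy of -65.5 kcal/mol on the same geometries.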